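Look at what sits on the reacting atoms in `Cl[C:5]#[N+:6][O-:8].CC(C)(C)C(=O)[CH:2]=[CH2:7]>>CC(C)(C)C(=O)[C@@H:2]1[O:8][N:6]=[C:5](Cl)[CH2:7]1`: a chlorine on C5, and on C2 a carbonyl group that carries a tert-butyl group. As drawn, from left to right, this step is a 1,3-dipolar cycloaddition of a nitrile oxide to an alkene.

What do you have on the left? In the chlorine-bearing molecule, C5 is joined to N6 by a triple bond, and N6 carries O8. The drawing puts a formal positive charge on N6 and a formal negative charge on O8. In the other molecule, C2 and C7 share a double bond. C7 is a methylene end with two hydrogens, while C2 bears one hydrogen and the carbonyl carbon of the ketone.

Which atoms meet? Follow the labels across the arrow, and you see that each end of the three-atom unit C5, N6, O8 finds one end of the double bond. Two bonds form, C5-C7 and O8-C2. C5-N6 drops to a double bond, and C7-C2 drops to a single bond. Does anything happen at the chlorine or the ketone? Their bonds stand the same on both sides of the arrow, and the tert-butyl group stays as drawn too.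

So what is new on the right? You now have a five-membered ring of C2, O8, N6, C5 and C7, and the formal charges are gone. In this ring C5 bears the chlorine, and C2 bears the ketone side chain and is drawn as a stereocentre with one configuration.

Electronic energies in the gas phase, barriers from the complex of the two partners; both levels on geometries from B3LYP-D3(BJ)/def2-SVP. The two molecules first bind to a complex that lies 2.6 kcal/mol below them at B3LYP/def2-SVP; from the separated molecules the saddle point stands at 6.5 kcal/mol: the barriers here count from the complex, where the climb starts. Keep basis-set superposition in mind: with a double-zeta basis, partners that sit close use each other's basis functions, so the complex and the saddle point both come out a few kcal/mol too low relative to the separated molecules. This step's barrier reads 9.1 kcal/mol at B3LYP/def2-SVP and 7.7 kcal/mol at B3LYP-D3(BJ)/def2-SVP, a move by -1.4 kcal/mol. Its class, 1,474 steps computed alike, has a median of -2.3 kcal/mol for that change, with eight of ten from -3.4 kcal/mol to -1.2 kcal/mol: this step lies inside that span. For a next step of this class computed alike: add the class's median to the barrier at B3LYP/def2-SVP and allow for 1.1 kcal/mol: in eight of ten or more of these steps the sum lay that near the barrier at B3LYP-D3(BJ)/def2-SVP. This step's own sum, 6.8 kcal/mol, misses its barrier at B3LYP-D3(BJ)/def2-SVP by 0.9 kcal/mol: within the allowance; without the median added the miss is 1.4 kcal/mol; this step is one of the 1,474 steps counted.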